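In `C1CC1[C:8]#[CH:3].C[B:4](Cl)[Cl:9]>>C[B:4](Cl)/[C:8](C1CC1)=[CH:3]\[Cl:9]`, C8-B4 forms, C3-Cl9 forms and B4-Cl9 breaks. The link C8-C3 is drawn triple on the left and double on the right. The step drawn here, read from left to right, is a haloboration of an alkyne, boron and the halogen adding to one side over four centres.

Four atoms take part in the drawn change: C8, C3, B4 and Cl9. The three-membered ring stands on C8 in both structures, C3 keeps its hydrogen, and B4 keeps its methyl group and its other chlorine. The structures show what has to happen, and they leave three matters open. How high is the pass between the two ends? From which point is that height counted? How does the number respond to a change of level on the same geometries?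

The height comes first. The setting, unless another is named: electronic energy, ωB97M-V/def2-TZVP//B3LYP-D3(BJ)/def2-SVP, the gas phase, with a barrier measured from the separated molecules. The saddle point between the two ends carries a barrier that comes to 19.1 kcal/mol above the separated molecules, in electronic energy at ωB97M-V/def2-TZVP//B3LYP-D3(BJ)/def2-SVP in the gas phase.

From where else can the count begin? The same saddle point carries a barrier that comes to 23.7 kcal/mol above the complex of the two partners, in electronic energy at ωB97M-V/def2-TZVP//B3LYP-D3(BJ)/def2-SVP in the gas phase. The two zeros also stand apart on the level of the geometries: counted from the complex of the two partners the barrier in electronic energy at B3LYP-D3(BJ)/def2-SVP in the gas phase is 6.2 kcal/mol higher than counted from the separated molecules. One caution: in a basis of this size each partner borrows the other's basis functions once the two are close, which lowers the complex and the transition state by a few kcal/mol against the separated molecules (basis-set superposition).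

What remains is the level of theory, with the structures held fixed. Which values appear when only the energy evaluation changes? On the geometries optimised at B3LYP-D3(BJ)/def2-SVP, the saddle point's and those of the minima on both sides, the barrier in electronic energy above the separated molecules in the gas phase comes to 16.1 kcal/mol at B3LYP-D3(BJ)/def2-SVP, 19.9 kcal/mol at ωB97X-D/6-311+G(d,p), 17.7 kcal/mol at ωB97X-D/def2-SVP and 19.1 kcal/mol at ωB97M-V/def2-TZVP.

Each of these can be set against the level that produced the geometries. For the first comparison, from B3LYP-D3(BJ)/def2-SVP to ωB97X-D/def2-SVP//B3LYP-D3(BJ)/def2-SVP the barrier, counted from the separated molecules, rises by 1.6 kcal/mol; both barriers are in electronic energy in the gas phase. For the second, from B3LYP-D3(BJ)/def2-SVP to ωB97X-D/6-311+G(d,p)//B3LYP-D3(BJ)/def2-SVP the barrier, counted from the separated molecules, rises by 3.8 kcal/mol; both barriers are in electronic energy in the gas phase.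

Where does the step lead, once Cl9 stands on C3 and B4 on C8? The path ends with a reaction energy that comes to -8.3 kcal/mol between the minima at the two ends of the path, in electronic energy at ωB97M-V/def2-TZVP//B3LYP-D3(BJ)/def2-SVP in the gas phase. The calculation also shows a reaction energy that comes to -9.7 kcal/mol between the minima at the two ends of the path, in electronic energy at B3LYP-D3(BJ)/def2-SVP in the gas phase.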